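Student: If I quote a barrier for this cycloaddition, how does the number depend on the level at which it is taken?

Tutor: Let us start with the two molecules as they are drawn. The diene `N#C[C:7]([CH:4]=[CH2:8])=[CH2:6]` carries a cyano group on C7, one of its two inner carbons; the other inner carbon is C4, and the two methylene ends are C6 and C8. So C6 sits right next to the carbon that bears the cyano group, while C8 is one atom further away from it. The partner is the aldehyde `C1CC1[CH:9]=[O:2]`, whose carbonyl carbon C9 bears a cyclopropyl ring and is double-bonded to O2.

The product is `N#C[C:7]1=[CH:4][CH2:8][O:2][C@H:9](C2CC2)[CH2:6]1`. Read the changes off it. C6-C9 forms and C8-O2 forms, so two new bonds close a ring of five carbons and one oxygen. C6-C7 drops to a single bond, C4-C8 drops to a single bond, and C9-O2 drops to a single bond. C7-C4 rises to a double bond, which leaves the cyano group on an alkene carbon of the new ring. The cyclopropyl ring stays untouched on C9, now a stereocentre beside the ring oxygen.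

At the saddle point the reacting atoms form a ring of six atoms, and the approach located is the exo one. The saddle point and the minima on both sides of it were optimised at B3LYP-D3(BJ)/def2-SVP; every other level is a single point on those structures.

That leaves the open questions. How high is the climb at the geometry's own level? What does each of the other levels make of it, and which way does each shift go?

A convention comes before any energy: unless something else is named, an energy here is an electronic energy at B3LYP-D3(BJ)/def2-SVP in the gas phase, and a barrier is counted from the separated molecules. At the geometry's own level the step has a barrier of 24.6 kcal/mol in electronic energy above the separated molecules at B3LYP-D3(BJ)/def2-SVP in the gas phase, and it ends with a -25.2 kcal/mol reaction energy in electronic energy between the separate, relaxed molecules of the two sides at B3LYP-D3(BJ)/def2-SVP in the gas phase.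

Take next the level closest in name. There the calculation gives a barrier of 24.0 kcal/mol in electronic energy above the separated molecules at B3LYP-D3(BJ)/6-31G(d)//B3LYP-D3(BJ)/def2-SVP in the gas phase. As for the shift, set against B3LYP-D3(BJ)/def2-SVP, B3LYP-D3(BJ)/6-31G(d)//B3LYP-D3(BJ)/def2-SVP moves the barrier, counted from the separated molecules, by 0.6 kcal/mol, which counts as about the same, both in electronic energy in the gas phase.

Now a level with another name altogether. The single points yield a barrier of 24.4 kcal/mol in electronic energy above the separated molecules at PBE0-D3(BJ)/def2-TZVP//B3LYP-D3(BJ)/def2-SVP in the gas phase, alongside a -29.6 kcal/mol reaction energy in electronic energy between the separate, relaxed molecules of the two sides at PBE0-D3(BJ)/def2-TZVP//B3LYP-D3(BJ)/def2-SVP in the gas phase. Set against B3LYP-D3(BJ)/def2-SVP, PBE0-D3(BJ)/def2-TZVP//B3LYP-D3(BJ)/def2-SVP moves the barrier, counted from the separated molecules, by 0.2 kcal/mol, which counts as about the same, both in electronic energy in the gas phase.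

One level remains. For it the computed result is a barrier of 29.1 kcal/mol in electronic energy above the separated molecules at M06-2X/6-311+G(d,p)//B3LYP-D3(BJ)/def2-SVP in the gas phase, with a -26.5 kcal/mol reaction energy in electronic energy between the separate, relaxed molecules of the two sides at M06-2X/6-311+G(d,p)//B3LYP-D3(BJ)/def2-SVP in the gas phase. Set against B3LYP-D3(BJ)/def2-SVP, M06-2X/6-311+G(d,p)//B3LYP-D3(BJ)/def2-SVP raises the barrier, counted from the separated molecules, by 4.5 kcal/mol, both in electronic energy in the gas phase.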